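`C=C/[CH:1]=[N+:5](/C)[O-:8].FC(F)[C:3]#[CH:9]>>C=C[C@@H:1]1[N:5](C)[O:8][C:3](C(F)F)=[CH:9]1`

`C/[N+:5]([O-:8])=[CH:1]/C1CC1.FC(F)[C:3]#[CH:9]>>C[N:5]1[O:8][C:3](C(F)F)=[CH:9][C@H:1]1C1CC1`

Read from left to right, both reactions drawn here are of one class: each is a 1,3-dipolar cycloaddition of a nitrone to an alkyne.

The single change between the two structures is the group on C1 of the nitrone: a vinyl group in the vinyl member, a cyclopropyl group in the cyclopropyl member. Vinyl is a two-carbon unit with its own carbon-carbon double bond; cyclopropyl is a three-membered carbon ring joined to C1 through one of its ring carbons. Everything else is shared. The nitrone carries a hydrogen on C1, a methyl group on N5 and a formally negative oxygen, O8, on the formally positive N5, with C1-N5 drawn as a double bond. The alkyne is a terminal one: C9 bears a hydrogen, and C3 bears a difluoromethyl group. In both reactions two bonds form, C1-C9 and O8-C3, and none breaks. C1-N5 drops to a single bond, and C9-C3 goes from triple to double. The changed group stands directly on C1, one end of the new C1-C9 bond. Each product is a neutral five-membered ring of C1, N5, O8, C3 and C9, with a double bond between C3 and C9. The vinyl or cyclopropyl group stays on C1, the methyl group on N5 and the difluoromethyl group on C3.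

The numbers compared are electronic energies in the gas phase; the two barriers have one kind of zero: the separated molecules; the geometries come from B3LYP-D3(BJ)/def2-SVP for both levels; two barriers that lie 1.0 kcal/mol or less apart count as too close to call.

At B3LYP-D3(BJ)/def2-SVP the calculation gives 7.1 kcal/mol for the vinyl member and 4.5 kcal/mol for the cyclopropyl member: the two lie 2.6 kcal/mol apart, and the cyclopropyl member has the lower barrier.

At ωB97M-V/def2-TZVP the barrier is 10.6 kcal/mol for the vinyl member and 9.0 kcal/mol for the cyclopropyl member; the cyclopropyl member's is the lower by 1.6 kcal/mol.

The change from B3LYP-D3(BJ)/def2-SVP to ωB97M-V/def2-TZVP moves the vinyl member's barrier by +3.5 kcal/mol and the cyclopropyl member's by +4.5 kcal/mol; the gap, the cyclopropyl member's barrier less the vinyl member's, goes from -2.6 kcal/mol to -1.6 kcal/mol: a move of 1.0 kcal/mol.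

Among 258 counted pairs that 264 reactions of the class form, by size, the median move is 4.9 kcal/mol for a barrier and 0.5 kcal/mol for a gap, and eight gaps of ten move by 1.0 kcal/mol or less; among the 180 pairs with a called gap at B3LYP-D3(BJ)/def2-SVP the order is the same at ωB97M-V/def2-TZVP for 148, the other way round for 1 and too close to call for 31; this pair is among those counted.

Turning to a further pair of the class, the gap at ωB97M-V/def2-TZVP is estimated as the gap at B3LYP-D3(BJ)/def2-SVP, plus or minus 1.0 kcal/mol in eight cases of ten; against a gap's 0.5 kcal/mol, a barrier's own median move is 4.9 kcal/mol: twice as much or more; what is counted is how the change of level carries through a pair, not the error of either level.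

For this pair the gap's move is 1.0 kcal/mol: within the 1.0 kcal/mol of eight in ten; the cyclopropyl member has the lower barrier at B3LYP-D3(BJ)/def2-SVP and at ωB97M-V/def2-TZVP alike: the order holds.

How often such an estimate holds was counted on some computed cases of the class; for further cases it may hold less often.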